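`Fc1c(F)c(F)c([C:7](=[O:5])[N-:4][N+:3]#[C:6]c2ccccc2)c(F)c1F`

Which bonds among C6, N3, N4, C7 and O5 must be made and broken in `Fc1c(F)c(F)c([C:7](=[O:5])[N-:4][N+:3]#[C:6]c2ccccc2)c(F)c1F>>Fc1c(F)c(F)c(-[c:7]2[o:5][c:6](-c3ccccc3)[n:3][n:4]2)c(F)c1F`, and how high is the barrier of this step?

The step drawn here, read from left to right, is a ring closure of an N-acyl nitrile imine to a 1,3,4-oxadiazole.

One bond has to be made: C6-O5, between the carbon at one terminus of the chain and the oxygen at the other. No bond has to be broken outright, and three further bonds change their order. The reactant holds an open chain of five atoms, O5, C7, N4, N3 and C6, with no ring among them. O5 is the one oxygen of the molecule and is joined to C7 by a double bond. C7 is a carbonyl carbon; its other two neighbours are N4 and a pentafluorophenyl ring, in which fluorine occupies all five remaining ring positions. N4 is drawn with a negative formal charge and a single bond to each of C7 and N3. N3 is drawn with a positive formal charge and a triple bond to C6. C6 has two neighbours, N3 and an unsubstituted phenyl ring. The two formal charges cancel, and the molecule is neutral overall.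

Written with localised bonds, the change runs as follows. C7-O5 drops to a single bond. N4-C7 rises to a double bond. The triple bond C6-N3 drops to a double bond. The nitrogen-nitrogen bond is drawn single on both sides.

The new ring in the product has five members, O5, C6, N3, N4 and C7; C7 bears the pentafluorophenyl ring, C6 bears the phenyl ring, and neither nitrogen carries a formal charge.

In this class one molecule passes through the saddle point; level, geometries and harmonic frequencies: B3LYP-D3(BJ)/def2-SVP; an ideal gas, 298.15 K, 1 atm; barriers count from the reactant at its lowest located minimum. Added here are the changes in zero-point energy and thermal enthalpy and the entropy term, which is minus the temperature times the change in entropy. A correction of +0.9 kcal/mol leads from 7.1 kcal/mol in electronic energy to 8.0 kcal/mol in free energy. One molecule keeps its translation and nearly all its rotation: the entropy term alone comes to +1.9 kcal/mol. 97 reactions counted for the class: a median correction of +0.8 kcal/mol, four in five between +0.4 kcal/mol and +1.4 kcal/mol; here it lies inside that range. For a further reaction of the class: its electronic barrier plus 0.8 kcal/mol, margin 0.6 kcal/mol: enough in at least four of five counted reactions. Here: 7.9 kcal/mol by the sum, 8.0 kcal/mol by the calculation: 0.1 kcal/mol apart, inside the margin.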